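`CC(C)[N:6]=[N+:1]=[N-:3].C[C:8]#[CH:5]>>CC(C)[n:6]1[n:1][n:3][cH:5][c:8]1C`

`C=CC[N:6]=[N+:1]=[N-:3].C[C:8]#[CH:5]>>C=CC[n:6]1[n:1][n:3][cH:5][c:8]1C`

The pair shown is made of two reactions of a single class: from left to right as drawn, a 1,3-dipolar cycloaddition of an azide to an alkyne each time.

The isopropyl member and the allyl member share their alkyne, `C[C:8]#[CH:5]`, with a methyl group on C8 and a hydrogen on C5, and each sets beside it an azide whose chain runs N6, N1, N3. On the right-hand side of each stands one molecule, a five-membered ring of N6, N1, N3, C5 and C8. This ring has two bonds that the left-hand side lacks: N6-C8 and N3-C5 form. What is gone is the triple bond of C8-C5 and the double-bond pattern of N6-N1 and N1-N3; these three atom pairs remain bonded as ring neighbours. The one group that is changed is the group on N6, isopropyl in the isopropyl member and allyl in the allyl member. On both sides it stands on N6 itself, an atom whose bonds change; the carbon-carbon double bond of the allyl group lies further off, one methylene carbon away from N6.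

Only the medium changes; the reaction energies stay electronic and at B3LYP-D3(BJ)/def2-SVP; the same structures, those optimised in the gas phase, are used in both media; right-hand side less left-hand side, taken between the separate, relaxed molecules of the two sides: that is either member's reaction energy; reaction energies are ranked with their signs, the more negative being the lower, and not ranked at 1.0 kcal/mol or less apart. The isopropyl member has a reaction energy of -73.9 kcal/mol in the gas phase, the allyl member one of -75.1 kcal/mol; the allyl member's reaction energy is the lower of the two, by 1.2 kcal/mol. Taken in a conductor-like polarizable continuum model of acetonitrile, the reaction energy is -76.2 kcal/mol in the isopropyl member's case and -77.4 kcal/mol in the allyl member's; the two differ by 1.2 kcal/mol, with the allyl member the lower. The allyl member's reaction energy less the isopropyl member's equals the energy of an exchange on paper, in which the allyl member's reaction runs forwards and the isopropyl member's backwards. Putting the conductor-like model of acetonitrile in place of the gas phase shifts the isopropyl member's reaction energy by -2.3 kcal/mol and the allyl member's by -2.3 kcal/mol; the difference is -1.2 kcal/mol both times: unchanged to the tenth. The count for this class covers 420 pairs built from 327 reactions: this change of medium shifts a reaction energy by 1.2 kcal/mol and the difference within a pair by 0.4 kcal/mol, median sizes; in eight pairs out of ten the difference changes by at most 1.0 kcal/mol; a lower member can be named in the gas phase in 264 pairs: in the conductor-like model of acetonitrile the same member is lower in 215, the other in 1, and the call is too close in 48; this pair was itself counted. Looking ahead to the next pair of this class, the difference in the gas phase is kept as the estimate in the conductor-like model of acetonitrile, with 1.0 kcal/mol either way covering eight cases out of ten; the lower member stays the lower in 215 of 264 pairs that can be ranked; the 0.4 kcal/mol of a difference compares with 1.2 kcal/mol for a reaction energy on its own: at least double; what is measured is the change of medium, not the error of the continuum model. In this pair the difference is the same to the tenth at both settings, within the rule's 1.0 kcal/mol; the allyl member stays the lower member, in the gas phase and in the conductor-like model of acetonitrile.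

How often such an estimate holds was counted on some computed cases of the class; for further cases it may hold less often.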